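`CS[C:9](=[S:4])[O:3][CH2:5][CH2:8]C(F)(F)F>>CS[C:9]([SH:4])=[O:3].FC(F)(F)[CH:8]=[CH2:5]`

`CS[C:9](=[S:4])[O:3][CH2:5][CH2:8]OC(C)=O>>CS[C:9]([SH:4])=[O:3].CC(=O)O[CH:8]=[CH2:5]`

The pair shown is made of two reactions of a single class: from left to right as drawn, a Chugaev elimination each time.

Same in both reactions: the left-hand side is one molecule, the right-hand side two, and the reacting atoms carry the same labels. On the left, C9 holds a methylsulfanyl group, S4 and O3, and O3 leads through C5 to C8, which bears H8. Each right-hand side has the same small molecule, `CS[C:9](=[O:3])[SH:4]`, containing C9, S4, O3 and H8, plus an alkene built on C5 and C8. New on the right: the H8-S4 bond. Gone from the left: H8-C8 and C5-O3. C8-C5 rises to a double bond, O3-C9 rises to a double bond, and C9-S4 drops to a single bond.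

Now the one changed group. In the 3,3,3-trifluoropropyl member it is a trifluoromethyl group; in the 2-acetoxyethyl member it is an acetoxy group, joined through its own oxygen. On both sides of each reaction it sits directly on C8, an atom whose bonds change: on the left a saturated carbon, on the right an alkene carbon, with C5 as the methylene end.

One definition serves both members: right-hand side less left-hand side, taken between the separate, relaxed molecules of the two sides; reaction energies are ranked with their signs, the more negative being the lower, and not ranked at 1.0 kcal/mol or less apart; the level B3LYP-D3(BJ)/def2-SVP and electronic energy are common to the four reaction energies; the structures of reactants and products were optimised once, in the gas phase, and both media use them.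

The 3,3,3-trifluoropropyl member has a reaction energy of 17.1 kcal/mol in the gas phase, the 2-acetoxyethyl member one of 13.7 kcal/mol; the difference comes to 3.4 kcal/mol, and the lower value belongs to the 2-acetoxyethyl member.

In a conductor-like polarizable continuum model of acetonitrile the reaction energy of the 3,3,3-trifluoropropyl member is 17.0 kcal/mol and that of the 2-acetoxyethyl member 13.4 kcal/mol; the 2-acetoxyethyl member's reaction energy is the lower of the two, by 3.6 kcal/mol.

The 2-acetoxyethyl member's reaction energy less the 3,3,3-trifluoropropyl member's equals the energy of an exchange on paper, in which the 2-acetoxyethyl member's reaction runs forwards and the 3,3,3-trifluoropropyl member's backwards.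

As the medium changes, the 3,3,3-trifluoropropyl member's reaction energy shifts by -0.1 kcal/mol, the 2-acetoxyethyl member's by -0.3 kcal/mol; the difference was -3.4 kcal/mol and becomes -3.6 kcal/mol: a change of 0.2 kcal/mol.

For this class the count runs over 75 pairs, which draw on 92 reactions: a pair's difference changes by a median of 0.5 kcal/mol, against 0.9 kcal/mol for a reaction energy alone, both as sizes; in eight pairs out of ten the change is 1.0 kcal/mol or less; a lower member can be named in the gas phase in 61 pairs: in the conductor-like model of acetonitrile the same member is lower in 57, the other in none, and the call is too close in 4; that count includes this pair.

Looking ahead to the next pair of this class, the difference in the gas phase is kept as the estimate in the conductor-like model of acetonitrile, with 1.0 kcal/mol either way covering eight cases out of ten; the ranking is kept in 57 of 61 ranked pairs; the 0.5 kcal/mol of a difference compares with 0.9 kcal/mol for a reaction energy on its own: larger, though not double; what is measured is the change of medium, not the error of the continuum model.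

Carried over unchanged, this pair's difference would be off by 0.2 kcal/mol, within the 1.0 kcal/mol allowed; and the 2-acetoxyethyl member keeps the lower reaction energy from the gas phase to the conductor-like model of acetonitrile.

How often such an estimate holds was counted on some computed cases of the class; for further cases it may hold less often.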